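Which number do I quote when someone asks me for the barrier of this reaction?

Let us look at the structures before any energy: `c1csc([C:2]#[N+:9][O-:6])c1.O=C[CH:8]=[CH2:5]>>O=C[C@H:8]1[O:6][N:9]=[C:2](c2cccs2)[CH2:5]1`. In the first molecule, C2 carries a thiophene ring and is bonded to N9, which bears a formal positive charge; O6 sits on N9 with a formal negative charge. In the second molecule, C8 carries the aldehyde group, and C5 is the methylene end of the double bond C5-C8.

The step drawn here, read from left to right, is a 1,3-dipolar cycloaddition of a nitrile oxide to an alkene.

As drawn, two bonds form, C2-C5 and O6-C8, while C2-N9 drops from a triple to a double bond and C5-C8 drops to a single bond. The product holds a five-membered ring made of C2, C5, C8, O6 and N9.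

How high is the saddle point between these two ends? And does its height stay one number when we change the kind of energy, or the method?

We need a convention before any figure: unless something else is named, an energy here is an electronic energy at ωB97M-V/def2-TZVP on geometries from B3LYP-D3(BJ)/def2-SVP in the gas phase and a barrier is counted from the separated molecules. On that convention, the calculation finds a barrier that comes to 10.9 kcal/mol in electronic energy above the separated molecules at ωB97M-V/def2-TZVP//B3LYP-D3(BJ)/def2-SVP in the gas phase.

Now take the kinds of energy one at a time, keeping this same saddle point. The next kind brings a barrier that comes to 11.9 kcal/mol in electronic energy with zero-point energy above the separated molecules at ωB97M-V/def2-TZVP//B3LYP-D3(BJ)/def2-SVP in the gas phase. Enthalpy is the following stop, with a barrier that comes to 11.4 kcal/mol in enthalpy above the separated molecules at ωB97M-V/def2-TZVP//B3LYP-D3(BJ)/def2-SVP in the gas phase.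

The next stop is the quantity that enters the rate constant of transition state theory.

Free energy appears here as a barrier that comes to 23.9 kcal/mol in free energy (harmonic, 1 atm) above the separated molecules at ωB97M-V/def2-TZVP//B3LYP-D3(BJ)/def2-SVP in the gas phase. Changing how the low modes are handled leaves us with a barrier that comes to 24.8 kcal/mol in free energy (low modes after Grimme, 1 atm) above the separated molecules at ωB97M-V/def2-TZVP//B3LYP-D3(BJ)/def2-SVP in the gas phase. Changing the standard state turns the harmonic figure into a barrier that comes to 22.0 kcal/mol in free energy (harmonic, 1 M) above the separated molecules at ωB97M-V/def2-TZVP//B3LYP-D3(BJ)/def2-SVP in the gas phase. With both changes in place, the saddle point stands at a barrier that comes to 22.9 kcal/mol in free energy (low modes after Grimme, 1 M) above the separated molecules at ωB97M-V/def2-TZVP//B3LYP-D3(BJ)/def2-SVP in the gas phase.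

What about the method? Here we keep the structures fixed and vary the level alone. One set of structures, the saddle point and the minima on both sides as optimised at B3LYP-D3(BJ)/def2-SVP, gives a barrier in electronic energy above the separated molecules in the gas phase of 5.9 kcal/mol at B3LYP-D3(BJ)/def2-SVP, 4.7 kcal/mol at B3LYP-D3(BJ)/6-31G(d), 6.1 kcal/mol at PBE0-D3(BJ)/def2-SVP, 8.5 kcal/mol at PBE0-D3(BJ)/def2-TZVP and 10.9 kcal/mol at ωB97M-V/def2-TZVP.

Take each of the others in turn, against the level that produced the geometry. To begin with, set against B3LYP-D3(BJ)/def2-SVP, B3LYP-D3(BJ)/6-31G(d)//B3LYP-D3(BJ)/def2-SVP lowers the barrier, counted from the separated molecules, by 1.2 kcal/mol; both barriers are in electronic energy in the gas phase. Next, set against B3LYP-D3(BJ)/def2-SVP, PBE0-D3(BJ)/def2-SVP//B3LYP-D3(BJ)/def2-SVP moves the barrier, counted from the separated molecules, by 0.2 kcal/mol: the two values count as about the same; both barriers are in electronic energy in the gas phase. Finally, set against B3LYP-D3(BJ)/def2-SVP, PBE0-D3(BJ)/def2-TZVP//B3LYP-D3(BJ)/def2-SVP raises the barrier, counted from the separated molecules, by 2.6 kcal/mol; both barriers are in electronic energy in the gas phase.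

Where does the step lead?

The path ends with a -36.0 kcal/mol reaction energy in electronic energy between the minima at the two ends of the path at B3LYP-D3(BJ)/def2-SVP in the gas phase.

The same path shows a -45.6 kcal/mol reaction energy in electronic energy between the minima at the two ends of the path at ωB97M-V/def2-TZVP//B3LYP-D3(BJ)/def2-SVP in the gas phase.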